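Note to self on bonds: in `CC/[CH:5]=[CH:8]/C(=[OH+])/[CH:1]=[CH:7]/C>>CC[C@H:5]1[C@H:7](C)[CH+:1]C(O)=[CH:8]1` the one bond to make is C7-C5, and the drawing breaks none. C7-C1 drops to a single bond, and C8-C5 drops to a single bond. Reading the reactant: C5 carries the ethyl group, C7 carries the methyl group, and C8 and C1 are the two carbons joined to the carbon bearing oxygen. In the drawn product, C8 has a double bond to that same carbon, which now bears a hydroxyl group. The formal positive charge is drawn on oxygen in the reactant and on C1 in the product. The product contains a five-membered carbocycle.

The step drawn here, read from left to right, is a Nazarov cyclisation.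

What is still open? How high is the saddle point? Which structure does the count start from? How far does the answer move when the level changes and the geometries stay? And where does the step end up, energetically? Worth keeping in mind for later: one saddle point, several correct numbers, each tied to its own zero.

Convention for everything below: the level is ωB97M-V/def2-TZVP//B3LYP-D3(BJ)/def2-SVP in the gas phase and the energies are given in electronic energy, unless something else is named; a barrier is counted from the reactant at its lowest located minimum.

The saddle point stands at a 23.5 kcal/mol barrier in electronic energy above the reactant at its lowest located minimum at ωB97M-V/def2-TZVP//B3LYP-D3(BJ)/def2-SVP in the gas phase. The reactant end of the path has a minimum of its own, a second place to start the count, and from there the same saddle point carries a 21.4 kcal/mol barrier in electronic energy above the minimum at the reactant end of the path at ωB97M-V/def2-TZVP//B3LYP-D3(BJ)/def2-SVP in the gas phase.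

Now the other axis: same structures, other levels. What does each one make of the climb?

With the saddle point and the minima on both sides kept as optimised at B3LYP-D3(BJ)/def2-SVP, the barrier in electronic energy above the reactant at its lowest located minimum in the gas phase comes to 26.2 kcal/mol at B3LYP-D3(BJ)/def2-SVP, 24.6 kcal/mol at M06-2X/def2-TZVP, 22.7 kcal/mol at PBE0-D3(BJ)/def2-SVP, 24.0 kcal/mol at ωB97X-D/def2-TZVP and 23.5 kcal/mol at ωB97M-V/def2-TZVP.

Next, each shift on its own, with the geometry's own level as the reference. Taking three of the entries in turn, the list opens like this: set against B3LYP-D3(BJ)/def2-SVP, M06-2X/def2-TZVP//B3LYP-D3(BJ)/def2-SVP lowers the barrier, counted from the reactant at its lowest located minimum, by 1.6 kcal/mol, both in electronic energy in the gas phase. Then, set against B3LYP-D3(BJ)/def2-SVP, PBE0-D3(BJ)/def2-SVP//B3LYP-D3(BJ)/def2-SVP lowers the barrier, counted from the reactant at its lowest located minimum, by 3.5 kcal/mol, both in electronic energy in the gas phase. And finally, set against B3LYP-D3(BJ)/def2-SVP, ωB97X-D/def2-TZVP//B3LYP-D3(BJ)/def2-SVP lowers the barrier, counted from the reactant at its lowest located minimum, by 2.2 kcal/mol, both in electronic energy in the gas phase.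

Last question: where does the step lead?

The path ends with a 12.1 kcal/mol reaction energy in electronic energy between the minima at the two ends of the path at B3LYP-D3(BJ)/def2-SVP in the gas phase.

The step closes with a 9.2 kcal/mol reaction energy in electronic energy between the minima at the two ends of the path at ωB97M-V/def2-TZVP//B3LYP-D3(BJ)/def2-SVP in the gas phase.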